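`COC(=O)C[N:6]=[N+:3]=[N-:9].c1cc([C:7]#[CH:8])ccn1`

Which bonds between N6, N9, C7 and C8 have to be made and broken in `COC(=O)C[N:6]=[N+:3]=[N-:9].c1cc([C:7]#[CH:8])ccn1>>COC(=O)C[n:6]1[n:3][n:9][c:7](-c2ccncc2)[cH:8]1`?

As drawn, from left to right, this step is a 1,3-dipolar cycloaddition of an azide to an alkyne.

Two bonds form, N6-C8 and N9-C7, and the drawing marks no bond as broken. C8-C7 is a triple bond in the alkyne and a ring bond in the product. N3-N9 is a double bond in the azide and a ring bond in the product.

What does the azide bring to these bonds? In `COC(=O)C[N:6]=[N+:3]=[N-:9]` the chain runs N6, N3, N9, with a formal positive charge on N3 and a formal negative charge on N9. N6 bears a methylene carbon, and that carbon bears a methyl ester group.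

What does the alkyne bring? In `[CH:8]#[C:7]c1ccncc1` the triple bond is terminal: C8 carries a hydrogen, and C7 carries a pyridine ring through the ring carbon opposite the ring nitrogen.

Which end meets which? The hydrogen-bearing C8 meets N6, the azide nitrogen on the ester side, and the pyridine-bearing C7 meets the terminal N9.

What ring results? The product `COC(=O)Cn1cc(-c2ccncc2)nn1` holds a five-membered ring of three nitrogen atoms in a row and two carbon atoms, and it carries no formal charges.

Every barrier here is an electronic energy at B3LYP-D3(BJ)/def2-SVP; nothing was optimised in a solvent model: the gas-phase geometries are kept, and the energy in such a model is computed on them as they are; every barrier is taken from the separated molecules. In the gas phase this step's barrier is 14.0 kcal/mol; in a conductor-like polarizable continuum model of toluene it is 14.4 kcal/mol: the change of medium shifts the barrier by +0.4 kcal/mol. Looking at all 486 counted steps of this class, this change of medium moves the barrier by +1.1 kcal/mol in the median; +0.6 kcal/mol to +1.7 kcal/mol covers eight of ten steps; this step, itself counted, lies below that span. If a further step of this class is in question, the barrier in the gas phase plus 1.1 kcal/mol serves as the estimate of the one in the conductor-like model of toluene; the margin on that is 0.6 kcal/mol, the span's greatest distance from the median; what the margin covers is the shift's spread among the counted steps, not a model's error; at 0.6 kcal/mol the margin is over half of the median's 1.1 kcal/mol: the rule says which way the barrier shifts rather than how far. For the step at hand, 14.0 kcal/mol plus 1.1 kcal/mol gives 15.1 kcal/mol, while the conductor-like model of toluene gives 14.4 kcal/mol; the gap, 0.7 kcal/mol, lies outside the margin; with nothing added the gap would be 0.4 kcal/mol: on this step the rule does worse than leaving the barrier as it is.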